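Notes to self. Reactant end of the path: every bond still stands as drawn on the left, and the two molecules are still separate partners. The step as drawn is `c1ccc([NH2+:5][BH3-:6])cc1.C[C:7](C(F)(F)F)=[O:1]>>c1ccc([NH:5][BH2:6])cc1.C[C@H:7](C(F)(F)F)[OH:1]`. As drawn, from left to right, this step is a transfer of two hydrogens from an amine borane to a carbonyl group.

Left side, one molecule at a time. The amine borane is `[BH3-:6][NH2+:5]c1ccccc1`. Its nitrogen, N5, carries a phenyl ring, two hydrogens and the boron B6, and B6 carries three hydrogens. The formal charges sit right on this pair of atoms: plus on N5, minus on B6. The carbonyl partner is `C[C:7](=[O:1])C(F)(F)F`, a ketone. Its carbonyl carbon, C7, carries a methyl group and a trifluoromethyl group and is double-bonded to O1. O1 has no other neighbour.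

Of the five hydrogens on the amine borane, two take part: H5 on N5 and H6 on B6. The other hydrogen on N5 and the other two on B6 stay where they are. Now the bonds. H5-N5 breaks and H5-O1 forms, which takes H5 from nitrogen to oxygen. B6-H6 breaks and H6-C7 forms, which takes H6 from boron to carbon. That makes two bonds breaking and two forming, and the two hydrogens land on the two ends of the carbonyl group. C7-O1 drops to a single bond.

Tally of neighbours, atom by atom, as a check. N5 goes from four to three, and so does B6. O1 goes from one to two, and C7 from three to four.

Right side. One product is `[BH2:6][NH:5]c1ccccc1`. Here N5 keeps its phenyl ring and one hydrogen, B6 keeps two hydrogens, and neither atom has a formal charge. The boron-nitrogen bond is drawn single on both sides of the arrow. The other product is the alcohol `C[C@@H:7]([OH:1])C(F)(F)F`. O1 is now a hydroxyl oxygen carrying the former H5. C7 carries four different groups: the methyl group, the trifluoromethyl group, the former H6 and that hydroxyl group. The structure is drawn with one definite configuration at C7.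

A bond's progress is the share made of its change in Wiberg bond order from end to end of the path; the energies, electronic, in the gas phase, at B3LYP-D3(BJ)/def2-SVP, count from the complex of the two partners. 6.4 kcal/mol up to the saddle point, -25.6 kcal/mol from end to end of the path. The saddle point has H5-O1 at 1.46 Å (bond order 0.22), H6-C7 at 1.43 Å (bond order 0.37), H5-N5 at 1.10 Å (bond order 0.66) and B6-H6 at 1.35 Å (bond order 0.55). The 97 steps of its class, computed alike, have a median of 38% for how far the four forming and breaking bonds have come at the saddle point, and eight of ten lie between 35% and 41%; here it is 32% on the mean: this step lies under the lower end of that span. These steps split at their median reaction energy, -15.3 kcal/mol: the more downhill half has its saddle points at a median of 38%, the other half at 39%: within a point of each other: in this class the two halves do not part; this step is of the more downhill half. Beside two other classes computed alike, from the most downhill on, each with its median reaction energy and the median of how far the bonds have come at its saddle points: 120 steps of the kind a 1,3-dipolar cycloaddition of an azomethine imine to an alkene: -37.5 kcal/mol, 31%; this step's own class, 97 steps: -15.3 kcal/mol, 38%; 128 steps of the kind a loss of dihydrogen from a five-membered ring (a 1,4-elimination across the ring): +10.1 kcal/mol, 47%. Eight of ten or more of the steps of this step's class keep within 3 points of its median; allow for as much on a next step of the class.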